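What can I say about this barrier before anything is computed for this molecule? I start with the drawings and go slowly.

The reactant is `C=[C:8]([O:1]O)/[C:4](C)=[N:2]/C`. C8 carries a terminal methylene end and the hydroperoxy oxygen O1. C8 is joined to C4. C4 carries a methyl group and a double bond to N2, and N2 carries a methyl group of its own. The product is `C=[C:8]1[N:2](C)[C:4]1(C)[O:1]O`. Now C8, N2 and C4 sit in a ring of three atoms, and the hydroperoxy group stands on C4. I read off the changes. C8-N2 forms. C4-O1 forms. C8-O1 breaks. C4-N2 drops to a single bond. The oxygen moves from one carbon to its neighbour while the nitrogen closes onto the carbon that the oxygen leaves. The reacting atoms form a ring of four atoms at the transition state.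

I have nothing on this molecule yet. I do have relatives. What makes them relatives, and how many are counted?

The class is defined by the bonds that form, break and change their bond order (C8-N2 and C4-O1 form, C8-O1 breaks, and C4-N2 changes its bond order), by one reactant molecule and by the RGD1 data set, computed anew at B3LYP-D3(BJ)/def2-SVP; nothing else is shared by rule. The numbers of the class are counted over 47 of the reactions of this class from the RGD1 data set that we have computed anew, each with a path of our own that joins its two ends.

I take geometry before energy. Where do the relatives place their changing bonds at the saddle point? For the migrating oxygen I find a median C4-O1 length of 1.72 Å at the transition states of the class and a median C8-O1 length of 2.18 Å. At the short end of the spread stand a 10th-percentile C4-O1 length of 1.59 Å and a 10th-percentile C8-N2 length of 1.50 Å.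

What does that give for my case, bond by bond? For the nitrogen closure, the class card's estimate of 2.21 Å for C8-N2 at the transition state, made without this reaction, came out 0.44 Å too long. For the arriving oxygen, the class card's estimate of 1.71 Å for C4-O1 at the transition state, made without this reaction, came out 0.44 Å too short. For the leaving oxygen, the class card's estimate of 2.18 Å for C8-O1 at the transition state, made without this reaction, came out 0.19 Å too long. The optimised saddle point itself has C8-N2 at 1.77 Å and C4-O1 at 2.15 Å and C8-O1 at 1.99 Å at the transition state. I compare the two oxygen contacts directly: C4-O1 at the transition state, 2.15 Å, is longer than C8-O1, 1.99 Å.

How far has each bond come? I need a yardstick for that: the bond orders are of Wiberg's kind, in the IAO basis, at B3LYP-D3(BJ)/def2-SVP. On that yardstick, at the transition state, C8-N2 is further along than C4-O1. Also, at the transition state, C4-O1 is less advanced than C8-O1. As for the place on the path, the saddle point is central.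

Now the energies. I fix the convention and keep it: barriers are counted from the minimum at the reactant end of the path; unless something else is named they are given in electronic energy, in the gas phase, at ωB97M-V/def2-TZVP//B3LYP-D3(BJ)/def2-SVP.

What is the anchor? The relatives show a median barrier of the class of 63.2 kcal/mol in electronic energy above the minimum at the reactant end of the path. Toward the top of the spread they show a 90th-percentile barrier of the class of 82.3 kcal/mol.

How trustworthy is such a number as a forecast? The test over the counted reactions yields a mean absolute error of 12.3 kcal/mol for the card's own estimate of the barrier in electronic energy (the median of the other members), each member left out in turn.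

And for my molecule? Here the class card's estimate of 62.8 kcal/mol for the barrier in electronic energy above the minimum at the reactant end of the path at ωB97M-V/def2-TZVP//B3LYP-D3(BJ)/def2-SVP in the gas phase, made without this reaction, came out 36.3 kcal/mol too low.

I close with the case's own values. From end to end the path has a reaction energy of 21.2 kcal/mol in electronic energy between the minima at the two ends of the path at ωB97M-V/def2-TZVP//B3LYP-D3(BJ)/def2-SVP in the gas phase. For the climb, the calculation finds a barrier of 99.1 kcal/mol in electronic energy above the minimum at the reactant end of the path at ωB97M-V/def2-TZVP//B3LYP-D3(BJ)/def2-SVP in the gas phase.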